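`CSc1ccc([N:2]=[N+:8]=[N-:1])cc1.CO[C:3]#[CH:6]`

N2-C3 and N1-C6 are the bonds to be made in `CSc1ccc([N:2]=[N+:8]=[N-:1])cc1.CO[C:3]#[CH:6]>>CO[c:3]1[n:2](-c2ccc(SC)cc2)[n:8][n:1][cH:6]1`.

As drawn, from left to right, this step is a 1,3-dipolar cycloaddition of an azide to an alkyne.

What is the azide? In `CSc1ccc([N:2]=[N+:8]=[N-:1])cc1` a benzene ring carries the azide chain through N2, and a methylthio group stands para to it. The chain runs N2, N8, N1, with a formal plus charge on the central N8 and a formal minus charge on the terminal N1. N2-N8 and N8-N1 are both drawn double.

What is the alkyne? `[CH:6]#[C:3]OC` is a terminal alkyne with the triple bond C3-C6. C3 bears a methoxy group through its oxygen, and C6 bears a hydrogen.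

Which end bonds to which? The nitrogen on the benzene ring, N2, bonds to the methoxy-bearing C3, and the terminal N1 bonds to C6.

What is new in the product? `CO[c:3]1[cH:6][n:1][n:8][n:2]1-c1ccc(SC)cc1` has a five-membered ring of N2, N8, N1, C6 and C3, and C3-C6, N2-N8 and N8-N1 are now bonds of that ring. The formal charges of the azide chain are gone, and N8 and N1 bear no substituent. N2 now has three bonds to carbon and nitrogen neighbours, one of them to the benzene ring.

The two barriers are taken from the separated molecules; one level serves throughout, B3LYP-D3(BJ)/def2-SVP in the gas phase, for geometries and harmonic frequencies too; in this class two molecules meet at the saddle point.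

Vibrations keep half a quantum each even at absolute zero: the zero-point energy; its change on the way to the saddle point goes into the barrier.

+0.6 kcal/mol: that is the correction of this step, whose barrier is 12.7 kcal/mol in electronic energy and 13.3 kcal/mol with zero-point energy.

177 of this class's steps give a median correction of +0.7 kcal/mol; their middle four fifths span +0.5 kcal/mol to +0.9 kcal/mol; the step told here lies inside that range.

On a further step of the class add 0.7 kcal/mol to the electronic barrier and keep a margin of 0.2 kcal/mol: that held in at least four of five counted steps.

Applied here the rule yields 13.4 kcal/mol, the calculation 13.3 kcal/mol; that leaves 0.1 kcal/mol, which is inside the margin.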